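Let us start with what the forecaster had in front of it: the structures, the bonds that change, the level, the medium and the question asked. What it lacked was any number from the calculation. We put the step on the board: `[CH:5]#[N+:9][CH2-:7].FC(F)(F)C(F)(F)[CH:1]=[CH2:2]>>FC(F)(F)C(F)(F)[C@H:1]1[CH2:7][N:9]=[CH:5][CH2:2]1`. As drawn, from left to right, this step is a 1,3-dipolar cycloaddition of a nitrile ylide to an alkene. Partner A is `[CH:5]#[N+:9][CH2-:7]`, which bears C5, C7 and N9, and partner B is `[CH2:2]=[CH:1]C(F)(F)C(F)(F)F`, which bears C1 and C2.

Let us read the drawing slowly. In partner A, C5 carries one hydrogen and is triple-bonded to N9, and N9 is bonded to C7, the methylene end. N9 bears the formal positive charge and C7 the formal negative one. In partner B, C1 bears the pentafluoroethyl group and a double bond joins it to C2, the terminal carbon. We draw C5-C2 and C7-C1 as the two new bonds, and C2-C1 drops to a single bond and C5-N9 to a double bond. The product on the right is a five-membered ring holding one nitrogen, with the pentafluoroethyl group as its side chain.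

Now the forecaster's reasoning, from those drawings alone. The forecaster reasoned that the nitrile ylide would be a strongly nucleophilic dipole. It thought the pentafluoroethyl group would pull electron density out of the alkene through induction and lower its empty orbital. Charge should then flow from the dipole into the alkene. The forecaster judged that such a matched pairing should give a low barrier. The forecaster pictured C7 as the carbanion-like end of the dipole that would lead the attack on C1. It expected C5 to be the electrophilic end of the dipole, probably mistakenly, as that carbon is usually the nucleophilic end of a nitrile ylide, and from this premise the forecaster reasoned that C5-C2 should stay the longer of the two at the saddle point. The forecaster concluded that the transition state should be early. It reasoned that a low barrier and a strongly exothermic ring closure should place the saddle point before the midpoint of the reaction.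

Before any energy goes on the board, we fix the setting: the setting, unless another is named: electronic energy with zero-point energy, ωB97M-V/def2-TZVP//B3LYP-D3(BJ)/def2-SVP, the gas phase, with a barrier measured from the separated molecules. The calculation gives a barrier that comes to 2.7 kcal/mol above the separated molecules, in electronic energy with zero-point energy at ωB97M-V/def2-TZVP//B3LYP-D3(BJ)/def2-SVP in the gas phase. The blind forecast of 8.5 kcal/mol for the barrier in electronic energy with zero-point energy above the separated molecules at ωB97M-V/def2-TZVP//B3LYP-D3(BJ)/def2-SVP in the gas phase was 5.8 kcal/mol too high. For the step as a whole we write down a -72.7 kcal/mol reaction energy between the separate, relaxed molecules of the two sides, in electronic energy with zero-point energy at ωB97M-V/def2-TZVP//B3LYP-D3(BJ)/def2-SVP in the gas phase.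

Next we look at the geometry of the saddle point. The optimised structure has a C5-C2 distance of 2.36 Å at the transition state. The forecast of 2.45 Å for C5-C2 was 0.09 Å too long, which counts as a hit. Moving to the bond at the substituted carbon, the same structure has a C7-C1 distance of 2.60 Å. The forecast of 2.25 Å for C7-C1 was 0.35 Å too short. The guess that C7-C1 would lead and C5-C2 stay the longer does not hold: C5-C2 is the shorter of the two.

What does it cost to bring each molecule into that shape? For the dipole side we find an electronic distortion energy of partner A of 8.0 kcal/mol at B3LYP-D3(BJ)/def2-SVP in the gas phase. The alkene side comes with an electronic distortion energy of partner B of 3.9 kcal/mol at B3LYP-D3(BJ)/def2-SVP in the gas phase. Opposite these two entries on the board we write an electronic interaction energy of -14.0 kcal/mol between the two distorted partners at the transition state at B3LYP-D3(BJ)/def2-SVP in the gas phase.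

Let us set the frontier orbitals side by side. Partner A has the HOMO of partner A at -5.8 eV at B3LYP-D3(BJ)/def2-SVP and the LUMO of partner A at -0.5 eV at B3LYP-D3(BJ)/def2-SVP. Partner B has the HOMO of partner B at -8.4 eV at B3LYP-D3(BJ)/def2-SVP and the LUMO of partner B at -1.0 eV at B3LYP-D3(BJ)/def2-SVP. Which pairing has the narrower gap? The gap from the HOMO of partner A to the LUMO of partner B at B3LYP-D3(BJ)/def2-SVP, 4.8 eV, is smaller than the gap from the HOMO of partner B to the LUMO of partner A at B3LYP-D3(BJ)/def2-SVP, 8.0 eV.

For charges and bond orders we need one more convention: by bond order is meant the Wiberg bond order in the IAO basis, by charge the IAO charge, at B3LYP-D3(BJ)/def2-SVP. How much charge has crossed between the molecules at the saddle point? Partner A has given up 0.15 e of charge at the transition state, and partner B has taken up 0.15 e of charge at the transition state.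

How far have the bonds come? The two new bonds show a bond order of 0.27 for C5-C2 at the transition state and a bond order of 0.19 for C7-C1. C5-C2 stands at 24% of its change in bond order, and C7-C1 stands at 18% of its change in bond order. The two forming bonds have made 21% of their change in bond order on average. Inside the two molecules we note a bond order of 1.67 for C2-C1 and a bond order of 1.50 for N9-C7. Looking over the whole path, along the path the bonds change in one stage.

Where, then, does the saddle point stand along the reaction? The blind forecast that the transition state would be early holds: the saddle point is early.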